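Notes to self on one pair of ylide additions to a terminal alkyne. Start with the drawing. The ylide `C/[N+:5]([CH2-:1])=[CH:8]\C` carries a methyl on N5, a methyl on C8 and only hydrogens on C1. The alkyne `c1coc(C[C:9]#[CH:4])n1` has a hydrogen on C4 and a methylene on C9, and that methylene bears the oxazol-2-yl ring. The reaction as drawn is `C/[N+:5]([CH2-:1])=[CH:8]\C.c1coc(C[C:9]#[CH:4])n1>>C[N:5]1[CH2:1][C:9](Cc2ncco2)=[CH:4][C@@H:8]1C`. C8-C4 forms, C1-C9 forms, C8-N5 drops to a single bond, C4-C9 drops from a triple to a double bond, and a five-membered ring closes through N5.

The other member takes `COC(=O)CC[C:9]#[CH:4]` as its alkyne, with the ylide untouched. Here the methylene on C9 bears a (methoxycarbonyl)methyl group in the place of the oxazol-2-yl ring. The one change sits one carbon off C9, an atom that gains a bond.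

The forecaster reasoned that the ester group would act weakly on the triple bond across two methylenes. The forecaster expected a weak inductive pull from the oxazole ring across its single methylene. That pull should leave the alkyne a little more electron-deficient and should help a nucleophilic ylide. The forecaster concluded that the oxazol-2-yl member should have the lower barrier by a small margin.

The level is ωB97M-V/def2-TZVP//B3LYP-D3(BJ)/def2-SVP in the gas phase, the energies are given in electronic energy and a barrier is counted from the separated molecules, unless something else is named. The blind forecast that the oxazol-2-yl member would have the lower barrier holds: the barrier in electronic energy above the separated molecules at ωB97M-V/def2-TZVP//B3LYP-D3(BJ)/def2-SVP in the gas phase for the (methoxycarbonyl)methyl member, -2.7 kcal/mol, is higher than that for the oxazol-2-yl member, -4.3 kcal/mol. Put as one difference, the barrier in electronic energy above the separated molecules at ωB97M-V/def2-TZVP//B3LYP-D3(BJ)/def2-SVP in the gas phase of the oxazol-2-yl member lies 1.6 kcal/mol below that of the (methoxycarbonyl)methyl member. On the size of that difference, the blind forecast of 1.2 kcal/mol for the gap by which the oxazol-2-yl member would lie below the other, both barriers taken in electronic energy above the separated molecules at ωB97M-V/def2-TZVP//B3LYP-D3(BJ)/def2-SVP in the gas phase, came out 0.4 kcal/mol too small, which counts as a hit.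

Now the saddle points. In both members the reacting atoms form a ring of five atoms. Bond orders are Wiberg bond orders in the IAO basis, at B3LYP-D3(BJ)/def2-SVP. The bond to ask about now is C1-C9, closing on the carbon that carries the changed chain. The oxazol-2-yl saddle point shows C8-C4 at 2.55 Å and C1-C9 at 2.58 Å at the transition state of the oxazol-2-yl member. The other one shows C8-C4 at 2.51 Å and C1-C9 at 2.60 Å at the transition state of the (methoxycarbonyl)methyl member. The two members are about the same in the C1-C9 distance, the share of its change in bond order that C8-C4 has made and the share of its change in bond order that C1-C9 has made, all at the transition state. Then the terminal carbon: C8-C4 at the transition state of the (methoxycarbonyl)methyl member, 2.51 Å, is shorter than that bond at the transition state of the oxazol-2-yl member, 2.55 Å.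

How evenly do the two bonds come along in each member? At the transition state of the oxazol-2-yl member, C8-C4 and C1-C9 are about equally far along, and C8-C4 and C1-C9 are about equally far along at the transition state of the (methoxycarbonyl)methyl member. The transition state is early in both members.

At the product end of the step, the reaction energy in electronic energy between the separate, relaxed molecules of the two sides at ωB97M-V/def2-TZVP//B3LYP-D3(BJ)/def2-SVP in the gas phase for the oxazol-2-yl member, -93.8 kcal/mol, is lower than that for the (methoxycarbonyl)methyl member, -91.8 kcal/mol. One last look at the two barriers: the barrier in electronic energy above the separated molecules at B3LYP-D3(BJ)/def2-SVP in the gas phase for the (methoxycarbonyl)methyl member, -6.0 kcal/mol, and that for the oxazol-2-yl member, -6.9 kcal/mol, are about the same.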